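How far does the barrier of one step differ when I change the level of theory and leave the structures as they are?

Let us take one case and read the structures first: `C[C:6](/[N:7]=[N:1]\[C:8](N)=O)=[CH2:4]>>C[C:6](=[N+:7]=[N-:1])[CH2:4][C:8](N)=O`. On the left, C6 carries a methyl group, the methylene end C4, joined to it by a double bond, and N7. N7 is doubly bonded to N1, and N1 holds C8, the carbon of an amide group with its oxygen and its amino group. On the right, C8 and its amide group are bonded to C4, and the two nitrogens end a chain on C6, with a formal plus charge on N7 and a formal minus charge on N1.

The amide carbon has changed its partner, then. C8-C4 forms and C8-N1 breaks, while C6-C4 drops to a single bond and C6-N7 rises to a double bond. At the saddle point the reacting atoms form a ring of five atoms.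

The saddle point and the minima on both sides were optimised at B3LYP-D3(BJ)/def2-SVP, and every other level here is a single point on those geometries. So your question has three parts. What does each other level do to the barrier of this one saddle point? How high is the barrier at each level? And what is the reaction energy at each?

We need one convention for the numbers: energies are given in electronic energy at B3LYP-D3(BJ)/def2-SVP in the gas phase, unless something else is named, and a barrier is counted from the minimum at the reactant end of the path.

Let us take the shifts one level at a time. The first level keeps the basis set of the geometry's own level. In electronic energy in the gas phase, the change from B3LYP-D3(BJ)/def2-SVP to B3LYP/def2-SVP//B3LYP-D3(BJ)/def2-SVP moves the barrier, counted from the minimum at the reactant end of the path, by 0.7 kcal/mol, which counts as about the same. The second level differs in both functional and basis set. In electronic energy in the gas phase, the change from B3LYP-D3(BJ)/def2-SVP to M06-2X/def2-TZVP//B3LYP-D3(BJ)/def2-SVP raises the barrier, counted from the minimum at the reactant end of the path, by 5.5 kcal/mol. The third differs in both as well. In electronic energy in the gas phase, the change from B3LYP-D3(BJ)/def2-SVP to ωB97M-V/def2-TZVP//B3LYP-D3(BJ)/def2-SVP raises the barrier, counted from the minimum at the reactant end of the path, by 4.9 kcal/mol.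

How high, then, is the barrier itself? With the saddle point and the minima on both sides kept as optimised at B3LYP-D3(BJ)/def2-SVP, the barrier in electronic energy above the minimum at the reactant end of the path in the gas phase comes to 41.2 kcal/mol at B3LYP-D3(BJ)/def2-SVP, 41.9 kcal/mol at B3LYP/def2-SVP, 46.7 kcal/mol at M06-2X/def2-TZVP and 46.0 kcal/mol at ωB97M-V/def2-TZVP.

That leaves the two ends of the path, with the amide group on C4 in the product. What separates those two minima? The calculation has a reaction energy of -16.8 kcal/mol in electronic energy between the minima at the two ends of the path at B3LYP-D3(BJ)/def2-SVP in the gas phase. Next in the same order of levels stands a reaction energy of -17.2 kcal/mol in electronic energy between the minima at the two ends of the path at B3LYP/def2-SVP//B3LYP-D3(BJ)/def2-SVP in the gas phase. The third entry is a reaction energy of -15.2 kcal/mol in electronic energy between the minima at the two ends of the path at M06-2X/def2-TZVP//B3LYP-D3(BJ)/def2-SVP in the gas phase. The list closes with a reaction energy of -13.2 kcal/mol in electronic energy between the minima at the two ends of the path at ωB97M-V/def2-TZVP//B3LYP-D3(BJ)/def2-SVP in the gas phase.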